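`CO/C([O-])=[N:9]/[NH+:3]=[C:5](C)C`

What has to be known here, and what can be read straight off the drawing? Start with the ring. Three atoms take part: N9, N3 and C5. In the reactant `CO/C([O-])=[N:9]/[NH+:3]=[C:5](C)C` they stand in a chain. N9 is bonded to N3, and N3 is drawn with a double bond to C5. N3 carries a hydrogen and a formal positive charge. N9 is drawn with a double bond to a carbon that holds a methoxy group and an oxygen with a formal negative charge. C5 bears two methyl groups.

The product `COC(=O)[N:9]1[C:5](C)(C)[NH:3]1` holds the same three atoms in a closed ring. C5 is now joined to both nitrogens, N3 keeps its hydrogen, and N9 carries a methyl ester group whose oxygen is drawn as a carbonyl. The formal charges are gone. So the list of changes is short. C5-N9 forms. C5-N3 drops to a single bond, and so does the bond from N9 to the methoxy-bearing carbon, as that carbon's bond to the charged oxygen rises to a double bond. The reacting atoms make a ring of three at the transition state, and nothing outside it is made or cut.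

That is all the drawing tells. Several things remain open. How high is the climb? Where on the way from chain to ring does the top of the path lie? How long is C5-N9 at a given point, and how much of a bond is it there? Does the path have a resting place between the two ends?

An answer in bond orders needs a definition at the outset: the bond orders are of Wiberg's kind, in the IAO basis and the charges are IAO charges. An answer in energies needs a convention too: unless something else is named, an energy here is an electronic energy at B3LYP-D3(BJ)/def2-SVP in the gas phase, and a barrier is counted from the minimum at the reactant end of the path.

Take the resting place as the opening question. The calculation finds that the path has a single stage. With that settled, the location of the top can be asked for, and the calculation gives that the transition state lies at 10% of the stretch of the path in which the bonds change. What does that position say about the changing bonds? Judged by how far the bond changes have come, the transition state is early.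

Now the height. For the closing of the ring the calculation gives a 45.6 kcal/mol barrier in electronic energy above the minimum at the reactant end of the path at B3LYP-D3(BJ)/def2-SVP in the gas phase. A sceptic asks for a second opinion on the same geometries, and that second calculation gives a 41.3 kcal/mol barrier in electronic energy above the minimum at the reactant end of the path at ωB97M-V/def2-TZVP//B3LYP-D3(BJ)/def2-SVP in the gas phase.

With the top located, walk on toward the product and watch the gap between C5 and N9. What is there to see a short way past the saddle point? 26% into the stretch of the path in which the bonds change, the electronic energy at B3LYP-D3(BJ)/def2-SVP in the gas phase stands at 44.9 kcal/mol above the minimum at the reactant end of the path; C5-N9 is 2.00 Å long (bond order 0.42). Where does the new bond pass the midpoint of its own change? According to the calculation, C5-N9 reaches half of its change at 42% of the stretch of the path in which the bonds change.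

What is left to check is the product end of the stretch. There the thing to look at is once again the separation of C5 and N9 in the three-membered ring, its bond order, and the energy that remains above the starting minimum. 96% into the stretch of the path in which the bonds change, the electronic energy at B3LYP-D3(BJ)/def2-SVP in the gas phase stands at 27.0 kcal/mol above the minimum at the reactant end of the path; C5-N9 is 1.51 Å long (bond order 0.86).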